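The bonds at stake in `[OH+]=C([CH:1]=[CH2:9])[C:6](C(F)F)=[CH2:3]>>OC1=[C:6](C(F)F)[CH2:3][CH2:9][CH+:1]1` are C9-C3, C9-C1 and C6-C3. C9-C3 is the new bond, and it is the one bond that forms. C9-C1 drops to a single bond. C6-C3 drops to a single bond. Those two pairs of atoms stay joined in the product, so the step makes a bond and breaks none.

The reactant `[CH2:9]=[CH:1]C(=[OH+])[C:6](=[CH2:3])C(F)F` carries a proton on the carbonyl oxygen, and the formal positive charge stands on that oxygen. The oxygen-bearing carbon carries two alkenyl arms. One arm is C1 and C9: C1 bears one hydrogen, and C9 is a methylene end. The other arm is C6 and C3: C6 bears the difluoromethyl group, and C3 is a methylene end. Read along the skeleton, C9, C1, the oxygen-bearing carbon, C6 and C3 make an open chain of five carbons, and the two methylene ends are the atoms that the new bond joins.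

The product `OC1=[C:6](C(F)F)[CH2:3][CH2:9][CH+:1]1` closes that chain. It holds a five-membered ring, made of the oxygen-bearing carbon, C6, C3, C9 and C1. C3 and C9 are neighbouring methylene groups in the ring. The oxygen stays on its carbon as a hydroxy group. That carbon is an alkene carbon in the product, with C6 as its partner. The difluoromethyl group stays on C6. The formal positive charge, on oxygen in the reactant, stands on C1 in the product, and C1 keeps its one hydrogen. The drawn structures give the connectivity at both ends of the path; the height of the saddle point between them is a matter for the calculation.

Energies are electronic, at B3LYP-D3(BJ)/def2-SVP; the barrier is counted from the minimum at the reactant end of the path; each number in a solvent rests on single points at the gas-phase geometries and is set against the gas phase; 0.5 kcal/mol or less counts as about the same. The calculation finds a barrier of 20.6 kcal/mol in the gas phase. With the conductor-like model, acetonitrile lowers the barrier by 2.5 kcal/mol; toluene lowers it by 1.4 kcal/mol. With SMD, acetonitrile lowers the barrier by 4.0 kcal/mol; toluene lowers it by 2.4 kcal/mol. For acetonitrile SMD leaves the barrier 1.5 kcal/mol below the conductor-like model's, the larger of the two gaps between the models. The charges are IAO charges. The labelled atoms are the alkene carbons C1, C9, C6 and C3 as drawn: C9-C3 forms, C9-C1 drops to a single bond and C6-C3 drops to a single bond. The labelled atoms bear 0.11 e less charge, whatever its sign, at the transition state than at the reactant end of the path. Of every 100 of the 7,221 steps computed alike whose labelled atoms bear over 0.10 e less charge, signs aside, at the transition state, acetonitrile in the conductor-like model lowers the barrier in 31, leaves it about the same in 37 and raises it in 32: this step is one of the 31 with the lower barrier; in SMD acetonitrile lowers this step's barrier.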